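How high is the barrier when the hydride on copper meets its alkene? We go to the board and draw the complex, a copper hydride holding a terminal alkene side-on.

`[CuH:1]<-1<-2(<-[P](C)(c3ccccc3[P]2(C)C)C)<-[CH:4](=[CH2:2]1)COc1c(cc(cc1)Br)C(=O)c1cnccc1>>[Cu:1]<-1([CH2:2][CH2:4]COc2c(cc(cc2)Br)C(c2cnccc2)=O)<-[P](C)(C)c2ccccc2[P]1(C)C`

In kind, the step is an insertion of an alkene into a copper-hydrogen bond that leaves copper on the end carbon. We begin by reading what sits on the metal: H1, the side-on pair C4 and C2, and a chelate. At the start Cu1 carries bis(dimethylphosphino)benzene. The chelate closes a five-membered ring on Cu1, and its phosphorus atoms carry methyl groups. On the alkene, C2 is the terminal carbon, and C4 carries a side chain that ends in a brominated aryl ketone, joined through an ether oxygen. We mark the atoms that take part. By the drawing, C4-H1 forms, and Cu1-H1 and Cu1-C4 break. H1 is the atom that travels, and the chelate and the side chain are onlookers in our sketch.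

The neural network potential OrbMol v2 provided the structures and energies; the potential was trained to reproduce ωB97M-V/def2-TZVPD, and geometries and energies carry a correction from a small network, which learned at that level from related steps but from none that leave copper on the end carbon. Now we ask what the drawing leaves open. Which way round does the alkene add? The drawing set the direction of addition, the calculation did not choose it, and the direction that puts Cu1 on C4 is not covered here. Does the ketone, or any other group, compete for the hydride? No other reactive group of the molecule was tried. Which spin state do we work in? The complex was treated as a singlet throughout. Where does our story begin on the board? This is one step of the cycle, from a complex treated as already formed.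

What does the structure look like as we climb? We take the copper bonds first. Cu1-H1 goes from 1.57 Å in the first minimum to 1.60 Å at the saddle. Cu1-C4 is 2.07 Å in the first minimum and 2.09 Å in the transition structure. Then we turn to the alkene itself. C4-C2 is 1.37 Å in the first minimum and 1.42 Å at the saddle. Now we follow the travelling atom. At the saddle point C4-H1 is 1.66 Å. And what of the second minimum? Bond lengths at the end are not given, as too few were checked.

Now we write the energies beside the sketch. Gas-phase electronic energy is meant, counted from the starting minimum. Our opening question gets its answer, an activation barrier of 5.4 kcal/mol. The barrier rests on one initial conformer. We then mark the far end of the profile. Counted from the start, the final form is 23.2 kcal/mol lower. The profile also holds a return barrier of 28.6 kcal/mol. One caution stays on the board. The electronic energies hold no zero-point energy, while a hydrogen moves in this step.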